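In `[CH:5]#[N+:1][CH2-:6].FC(F)(F)OC[C:9]#[CH:2]>>FC(F)(F)OC[C:9]1=[CH:2][CH:5]=[N:1][CH2:6]1`, a nitrogen, N1, stands next to both reacting carbons of the first molecule, and a methylene group carrying a trifluoromethoxy group sits on C9 of the second. As drawn, from left to right, this step is a 1,3-dipolar cycloaddition of a nitrile ylide to an alkyne.

The nitrile ylide `[CH:5]#[N+:1][CH2-:6]` is a chain of three heavy atoms: C5 carries one hydrogen and is triple-bonded to N1, N1 bears a formal positive charge, and C6 is a methylene end with a formal negative charge. The alkyne `FC(F)(F)OC[C:9]#[CH:2]` is terminal: C2 carries one hydrogen, while C9 carries the substituent, whose ether oxygen links the methylene group to the trifluoromethyl group. The product `FC(F)(F)OC[C:9]1=[CH:2][CH:5]=[N:1][CH2:6]1` is a neutral five-membered ring containing one nitrogen, in the ring order C9, C2, C5, N1, C6. Two bonds are new on the product side, C5-C2 and C6-C9, and no connection between atoms is gone. The triple bond C2-C9 of the alkyne appears as a double bond in the ring, and a double bond joins C5 to N1. C6 is now a ring methylene group between N1 and C9.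

Each reaction energy is taken between the separate, relaxed molecules of the two sides; the geometries come from B3LYP-D3(BJ)/def2-SVP and stay the same at both levels; electronic energies in the gas phase are used throughout. This step's reaction energy reads -90.4 kcal/mol at B3LYP/def2-SVP and -95.3 kcal/mol at B3LYP-D3(BJ)/def2-SVP, a shift of -4.9 kcal/mol. For this class (296 counted steps), shifts run from -9.4 kcal/mol to -5.8 kcal/mol in eight cases of ten, with a median of -7.3 kcal/mol; this step, one of those counted, lies over that span. Given a further step of the class, its reaction energy at B3LYP/def2-SVP less 7.3 kcal/mol stands for the one at B3LYP-D3(BJ)/def2-SVP, usually to within 2.1 kcal/mol, as far as that span reaches from the median; the margin is on the shift between the two levels alone, not on how accurate either level is. On this step: -90.4 kcal/mol less 7.3 kcal/mol gives -97.7 kcal/mol, against -95.3 kcal/mol at B3LYP-D3(BJ)/def2-SVP; the difference, 2.4 kcal/mol, is outside the margin.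

How often such an estimate holds was counted on some computed cases of the class; for further cases it may hold less often.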